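The question: in `NC(=O)[CH:8]=[CH2:2].CC(C)[C:3](=[O:7])[O:9][OH:5]>>NC(=O)[C@@H:8]1[CH2:2][O:5]1.CC(C)[C:3]([OH:7])=[O:9]`, which bonds change, in what sequence, where does the transition state lie and how high is the barrier?

In the first partner, C8 carries the amide group and is doubly bonded to C2, a methylene end. In the second partner, C3 carries an isopropyl group, is doubly bonded to O7 and singly bonded to O9. O9 is joined to O5, and O5 carries H5.

The step drawn here, read from left to right, is an epoxidation of an alkene by a peracid (the Prilezhaev reaction).

Three bonds form, C2-O5, C8-O5 and H5-O7, and two break, O5-H5 and O5-O9. C2-C8 drops to a single bond. C3-O7 drops to a single bond as well, and O9-C3 rises to a double bond.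

The forecaster reasoned that the amide group on C8 would draw density from the double bond. It expected this to slow attack by an electrophilic oxygen, so the barrier should be noticeably higher than for a simple terminal alkene. The forecaster reasoned that the poorer alkene would push the transition state toward the products. It also reasoned that the proton shift would trail the oxygen-oxygen cleavage. The forecaster concluded that the transition state would be central. On the sequence, it reasoned that O5-O9 would begin to lengthen as the oxygen moved onto the alkene, and that C8-O5 would be the less favourable new bond. The forecaster concluded that O5-O9 would change before C8-O5. It pictured the proton shift and the oxygen transfer as one continuous event through a single saddle, so the path should have one stage.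

For the energies that now enter, unless something else is named, barriers are counted from the complex of the two partners and given in electronic energy, in the gas phase, at B3LYP-D3(BJ)/def2-SVP. Bond orders are Wiberg bond orders in the IAO basis.

For O5 and the atoms around it, at 1% of the stretch of the path in which the bonds change, the electronic energy at B3LYP-D3(BJ)/def2-SVP in the gas phase is 11.1 kcal/mol above the complex of the two partners, with C2-O5 at 2.37 Å (bond order 0.06), C8-O5 at 2.56 Å (0.04), H5-O7 at 1.71 Å (0.11), O5-H5 at 1.00 Å (0.73), O5-O9 at 1.47 Å (0.92).

Where does the transition state lie? 44% of the stretch of the path in which the bonds change lies before the transition state. The blind forecast that the transition state would be central does not hold: the several forming and breaking bonds have made 30% of their change in bond order at the transition state, on average: by that measure (under 40% early, over 60% late) it is early; where it lies on the way, in per cent of the stretch, is another measure.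

How high is the barrier? It comes to a barrier of 32.1 kcal/mol above the complex of the two partners, in electronic energy at ωB97M-V/def2-TZVP//B3LYP-D3(BJ)/def2-SVP in the gas phase. Beside it stands a barrier of 22.7 kcal/mol above the complex of the two partners, in electronic energy at B3LYP-D3(BJ)/def2-SVP in the gas phase. The blind forecast of 17.0 kcal/mol for the barrier in electronic energy above the complex of the two partners at B3LYP-D3(BJ)/def2-SVP in the gas phase was 5.7 kcal/mol too low.

Do the bonds change together or one after the other? The blind forecast that O5-O9 would change before C8-O5 along the path holds: along the path C8-O5 lags behind O5-O9. Of the bonds to O5, O5-O9 has made half of its change by 45% of the stretch of the path in which the bonds change, and C2-O5 has made half of its change by 50% of that stretch. At the amide-bearing carbon, C8-O5 has made half of its change by 66% of that stretch. At H5, H5-O7 has made half of its change by 77% of that stretch, and O5-H5 has made half of its change by 78% of that stretch. Along the path H5-O7 and O5-H5 change together. For the cleavage at O5, along the path O5-O9 changes before H5-O7.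

The blind forecast that the path would run in one stage holds: the path has a single stage.

Returning to O5-O9 and H5-O7, at 76% of the stretch of the path in which the bonds change, the electronic energy at B3LYP-D3(BJ)/def2-SVP in the gas phase is 9.3 kcal/mol above the complex of the two partners, with C2-O5 at 1.60 Å (bond order 0.79), C8-O5 at 1.93 Å (0.56), H5-O7 at 1.34 Å (0.38), O5-H5 at 1.19 Å (0.47), O5-O9 at 2.14 Å (0.15).

The path goes on beyond the point at 76% of that stretch: the energy there is still 63.8 kcal/mol above the minimum at the product end of the path. The calculation gives a reaction energy of -54.5 kcal/mol between the minima at the two ends of the path, in electronic energy at B3LYP-D3(BJ)/def2-SVP in the gas phase.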